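A: Look at the small ring in `CC(=[NH2+])[C:6]1=[N:8][N:3]1[CH-]N`. It has three atoms: N3, C6 and N8. C6 is drawn with a double bond to N8 and a single bond to N3, and N3 is also tied to N8. Outside the ring, N3 bears the carbanion carbon with its amino group, and C6 bears the iminium carbon with its methyl group.

B: And the product?

A: `CC(N)=[C:6]=[N:8]/[N:3]=C\N` is an open chain. N3-C6 breaks, while N3 stays bonded to N8. At the saddle point the reacting atoms N3 and C6 form a ring of three atoms with N8, which stays bonded to both.

B: The formal charges of the reactant are gone in the drawn product. N3 now has a double bond to the former carbanion carbon, and C6 a double bond to the carbon that bore the iminium nitrogen, while the iminium double bond drops to a single bond. One bond breaks as drawn, then. Where do the geometries come from?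

A: From B3LYP-D3(BJ)/def2-SVP: the saddle point and the minima on both sides of it. Every other level is a single point on those structures.

B: Then two things are open. How high is the barrier for opening this ring? And how does that number move when the level changes?

A: The convention comes ahead of any energy: what follows is electronic energy at B3LYP-D3(BJ)/def2-SVP in the gas phase wherever nothing else is named, with each barrier counted from the minimum at the reactant end of the path.

B: Go on, level by level.

A: For the geometry's own level the calculation gives a barrier in electronic energy above the minimum at the reactant end of the path at B3LYP-D3(BJ)/def2-SVP in the gas phase that comes to 8.1 kcal/mol. Next the calculation gives a barrier in electronic energy above the minimum at the reactant end of the path at B3LYP/def2-SVP//B3LYP-D3(BJ)/def2-SVP in the gas phase that comes to 8.2 kcal/mol.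

B: And with the other two names?

A: One of them gives a barrier in electronic energy above the minimum at the reactant end of the path at M06-2X/def2-TZVP//B3LYP-D3(BJ)/def2-SVP in the gas phase that comes to 9.5 kcal/mol. The remaining one gives a barrier in electronic energy above the minimum at the reactant end of the path at ωB97M-V/def2-TZVP//B3LYP-D3(BJ)/def2-SVP in the gas phase that comes to 6.9 kcal/mol.

B: What lies at the product end of the path?

A: At the geometry's own level the calculation gives a -39.4 kcal/mol reaction energy in electronic energy between the minima at the two ends of the path at B3LYP-D3(BJ)/def2-SVP in the gas phase. The next calculation gives a -40.0 kcal/mol reaction energy in electronic energy between the minima at the two ends of the path at B3LYP/def2-SVP//B3LYP-D3(BJ)/def2-SVP in the gas phase. Then the calculation gives a -37.7 kcal/mol reaction energy in electronic energy between the minima at the two ends of the path at M06-2X/def2-TZVP//B3LYP-D3(BJ)/def2-SVP in the gas phase, and finally a -40.3 kcal/mol reaction energy in electronic energy between the minima at the two ends of the path at ωB97M-V/def2-TZVP//B3LYP-D3(BJ)/def2-SVP in the gas phase.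

B: Now the shifts of the barrier against the geometry's own level, in the same order.

A: By the calculation, going from B3LYP-D3(BJ)/def2-SVP to B3LYP/def2-SVP//B3LYP-D3(BJ)/def2-SVP, in electronic energy in the gas phase, moves the barrier, counted from the minimum at the reactant end of the path, by 0.1 kcal/mol, which counts as about the same.

B: Then?

A: By the calculation, going from B3LYP-D3(BJ)/def2-SVP to M06-2X/def2-TZVP//B3LYP-D3(BJ)/def2-SVP, in electronic energy in the gas phase, raises the barrier, counted from the minimum at the reactant end of the path, by 1.4 kcal/mol.

B: And the remaining level?

A: By the calculation, going from B3LYP-D3(BJ)/def2-SVP to ωB97M-V/def2-TZVP//B3LYP-D3(BJ)/def2-SVP, in electronic energy in the gas phase, lowers the barrier, counted from the minimum at the reactant end of the path, by 1.2 kcal/mol.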